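On seeing the structures, the forecaster thought of the two ring oxygens on boron. The step in question is `COCC[C:3]#[CH:2].C1CO[BH:4]O1>>COCC/[CH:3]=[CH:2]/[B:4]1OCCO1`. The step drawn here, read from left to right, is a hydroboration of an alkyne by a free monomeric borane, boron and hydrogen adding to one side over four centres. Partner A is `[CH:2]#[C:3]CCOC`, which bears C2 and C3, and partner B is `[BH:4]1OCCO1`, which bears B4 and H4. In partner A, C2 is the terminal alkyne carbon and carries one hydrogen, while C3 carries a chain of two methylene groups that ends in a methoxy group. In partner B, B4 is a member of a five-membered ring, bonded to two ring oxygens and to H4. The product is `COCC/[CH:3]=[CH:2]/[B:4]1OCCO1`, in which B4 is bonded to C2 and the former H4 to C3. Two bonds form, C2-B4 and C3-H4, and one breaks, B4-H4. The link C2-C3 is drawn triple on the left and double on the right.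

The forecaster reasoned that the lone pairs of the ring oxygens would donate into the empty orbital on boron. It reasoned that such a boron would be a weak Lewis acid. It argued that the first contact with the triple bond should be feeble. The forecaster reasoned that B4-H4 would need substantial activation before the hydrogen could begin to move. The forecaster concluded that this weak pull on the triple bond would show in the barrier. The forecaster inferred a figure for that barrier in electronic energy from this chain of thought. For the transition state, the forecaster pictured C2-B4 well on its way to its final length. B4-H4 would be stretched but unbroken at that point. The forecaster expected bond formation to carbon to be advanced and the hydrogen transfer to be partial; it concluded that the transition state would lie centrally between reactant and product.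

The calculation takes these questions in turn, beginning with the separate partners. Their computed orbitals include the HOMO of partner A at -7.2 eV at B3LYP-D3(BJ)/def2-SVP and the LUMO of partner B at 0.8 eV at B3LYP-D3(BJ)/def2-SVP. The opposite pairing involves the HOMO of partner B at -7.8 eV at B3LYP-D3(BJ)/def2-SVP and the LUMO of partner A at 1.1 eV at B3LYP-D3(BJ)/def2-SVP. The gap from the HOMO of partner A to the LUMO of partner B at B3LYP-D3(BJ)/def2-SVP, 8.0 eV, is smaller than the gap from the HOMO of partner B to the LUMO of partner A at B3LYP-D3(BJ)/def2-SVP, 8.9 eV.

The energy of the step is the next question. Throughout, barriers are counted from the separated molecules; unless something else is named they are given in electronic energy, in the gas phase, at ωB97M-V/def2-TZVP//B3LYP-D3(BJ)/def2-SVP. The step as a whole has a -48.5 kcal/mol reaction energy in electronic energy between the separate, relaxed molecules of the two sides at ωB97M-V/def2-TZVP//B3LYP-D3(BJ)/def2-SVP in the gas phase. With the saddle point and the minima on both sides kept as optimised at B3LYP-D3(BJ)/def2-SVP, the barrier in electronic energy above the separated molecules in the gas phase comes to 31.1 kcal/mol at B3LYP-D3(BJ)/def2-SVP, 38.0 kcal/mol at B3LYP/6-31G(d), 33.0 kcal/mol at ωB97X-D/6-311+G(d,p), 29.4 kcal/mol at ωB97X-D/def2-SVP and 32.9 kcal/mol at ωB97M-V/def2-TZVP. The blind forecast of 29.0 kcal/mol for the barrier in electronic energy above the separated molecules at ωB97M-V/def2-TZVP//B3LYP-D3(BJ)/def2-SVP in the gas phase was 3.9 kcal/mol too low.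

The geometry of the saddle point can now be read bond by bond. The path has a single stage. The new bond to boron is the first to examine, and the optimised structure has C2-B4 at 1.74 Å at the transition state, on the way to C2-B4 at 1.55 Å at the product end of the path. The blind forecast of 1.74 Å for C2-B4 at the transition state was exactly right, which counts as a hit. The bond that breaks comes next, and the path takes it from B4-H4 at 1.20 Å at the reactant end of the path to B4-H4 at 1.27 Å at the transition state. The forecast of 1.32 Å for B4-H4 was 0.05 Å too long, which counts as a hit. The new partner of the hydrogen is C3, with C3-H4 at 1.71 Å and then C3-H4 at 1.10 Å at the product end of the path.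

The electrons give a second measure of the same structure. By bond order is meant the Wiberg bond order in the IAO basis, by charge the IAO charge, at B3LYP-D3(BJ)/def2-SVP. The saddle point has C2-B4 with a bond order of 0.57 at the transition state, C3-H4 with a bond order of 0.17 and B4-H4 with a bond order of 0.66. Between the two molecules, partner A has given up 0.24 e of charge at the transition state, and partner B has taken up 0.24 e of charge at the transition state. At the internal alkyne carbon, the path runs from C3 with a charge of -0.03 e at the reactant end of the path to C3 with a charge of 0.14 e at the transition state.

The last question concerns the progress of each bond along the path. C2-B4 has made 56% of its change in bond order. C3-H4 has made 18% of its change in bond order. B4-H4 has made 30% of its change in bond order. The three forming and breaking bonds have made 35% of their change in bond order on average, and the calculation assigns a synchronicity of 0.70 at the transition state. The blind forecast that the transition state would be central does not hold: the transition state is early.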